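We have two bonds to make, and the drawing on the board carries their labels: `O=C1CC/[N+:6](=[CH:2]/C2CCC2)[N-:9]1.[CH2:3]=[O:8]>>O=C1CC[N:6]2[C@H:2](C3CCC3)[O:8][CH2:3][N:9]12`. Reading it from left to right, C2-O8 forms and N9-C3 forms, while C2-N6 drops to a single bond and O8-C3 drops to a single bond. O8 and C3 are the two ends of the carbonyl in `[CH2:3]=[O:8]`. C2 and N9 are both joined to N6, so a new ring closes through N6, C2, O8, C3 and N9.

Now we change one thing. The cyclobutyl member starts from `O=C1CC/[N+:6](=[CH:2]/C2CCC2)[N-:9]1` and the phenyl member starts from `O=C1CC/[N+:6](=[CH:2]/c2ccccc2)[N-:9]1`. The two differ only in the group on C2, and C2 is itself an atom that takes on a new bond. The variation therefore sits directly on a reacting atom, at one end of C2-O8.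

What does that swap do to the barrier? And what, if anything, does it do to each of the two new bonds at the transition state? We leave both questions open and take them in turn.

One convention before we write any energy: unless the sentence names something else, read every energy as electronic energy at ωB97M-V/def2-TZVP on geometries from B3LYP-D3(BJ)/def2-SVP in the gas phase and every barrier as measured from the separated molecules. Now the barrier: going from the cyclobutyl member to the phenyl member raises the barrier in electronic energy above the separated molecules at ωB97M-V/def2-TZVP//B3LYP-D3(BJ)/def2-SVP in the gas phase by 2.8 kcal/mol, from 0.8 kcal/mol to 3.6 kcal/mol.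

Next we look at each member's saddle point. One more convention for the board: the bond orders are of Wiberg's kind, in the IAO basis and the charges are IAO charges, at B3LYP-D3(BJ)/def2-SVP. The group stands on C2. The bond to ask about next is C2-O8. How does it compare between the members, and how do the charges on C2, N9, O8 and C3 compare? The two members are about the same in the C2-O8 distance, the charge on C2, the charge on N9, the charge on O8 and the charge on C3, all at the transition state.

Then we turn to N9-C3, the other new bond, whose nitrogen N9 is two bonds from C2 by way of N6. What is its length in each member? N9-C3 at the transition state of the phenyl member, 1.82 Å, is shorter than that bond at the transition state of the cyclobutyl member, 1.87 Å. With both new bonds side by side, the optimised structures have 2.05 Å for C2-O8 and 1.87 Å for N9-C3 at the transition state of the cyclobutyl member, and 2.07 Å for C2-O8 and 1.82 Å for N9-C3 at the transition state of the phenyl member. And where does each saddle point stand along its path? In the calculation, the transition state is central in both members.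

The step ends at `O=C1CCN2[C@H](C3CCC3)OCN12` for the cyclobutyl member and at `O=C1CCN2[C@H](c3ccccc3)OCN12` for the phenyl member. How do those two ends compare? The reaction energy in electronic energy between the separate, relaxed molecules of the two sides at ωB97M-V/def2-TZVP//B3LYP-D3(BJ)/def2-SVP in the gas phase for the phenyl member, -30.7 kcal/mol, is higher than that for the cyclobutyl member, -31.9 kcal/mol.

We finish with the functional that built the geometries: the barrier in electronic energy above the separated molecules at B3LYP-D3(BJ)/def2-SVP in the gas phase for the phenyl member, 3.6 kcal/mol, is higher than that for the cyclobutyl member, -0.7 kcal/mol.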